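Look at the reacting atoms in `COCC(COC)[S@H+:5][Si-:6](C)C>>COCC(COC)[S:5][SiH:6](C)C`: S5 carries a hydrogen, H5, and a three-carbon chain joined through its middle carbon, each end of that chain bearing a methoxy group, while Si6 carries two methyl groups. As drawn, from left to right, this step is a shift of a hydrogen from sulfur to silicon in the Lewis adduct of a silylene with a single thiol molecule, the second half of the insertion into the S-H bond, computed in the gas phase.

On the left stands one molecule with formal charges drawn on it: a plus on S5 and a minus on Si6. S5 has three neighbours there: the middle carbon of the chain, Si6 and H5. Si6 also has three: S5 and the two methyl carbons. Each oxygen of the chain lies three bonds from S5, counted through the middle carbon and a methylene carbon. On the right stands a neutral molecule, with no formal charge on either atom. S5 now has two neighbours, the middle carbon and Si6, and Si6 has four: S5, the two methyl carbons and the former H5. The new bond on the product side is Si6-H5. The bond that is gone is S5-H5. H5 passes from S5 to Si6 within the one molecule.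

By reaction energy is meant the difference between the reactant and the product, each at its lowest located minimum; the energies are electronic, in the gas phase; one set of geometries, optimised at B3LYP-D3(BJ)/def2-SVP, serves both levels. For this step the calculation gives a reaction energy of -51.7 kcal/mol at B3LYP-D3(BJ)/def2-SVP and of -53.8 kcal/mol at ωB97M-V/def2-TZVP; the shift is -2.1 kcal/mol. In this class, with 141 steps counted, the shift has a median of -1.7 kcal/mol, eight of ten from -2.5 kcal/mol to -0.9 kcal/mol; this step is among those counted and lies inside that span. On a further step of the class, the reaction energy at ωB97M-V/def2-TZVP is estimated as the one at B3LYP-D3(BJ)/def2-SVP less 1.7 kcal/mol; 0.8 kcal/mol is the margin, that span's farthest reach from its median; the margin tells how well the one level can stand in for the other in this class, not how accurate either is. On this step: -51.7 kcal/mol less 1.7 kcal/mol gives -53.4 kcal/mol; at ωB97M-V/def2-TZVP the calculation gives -53.8 kcal/mol; the difference, 0.4 kcal/mol, is inside the margin; taken over unchanged, the value at B3LYP-D3(BJ)/def2-SVP would lie 2.1 kcal/mol from the one at ωB97M-V/def2-TZVP.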